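What happens to the barrier of this ring closure when the oxazol-2-yl group on the alkyne is swapped for a trifluoromethyl group?

A good place to begin is the drawing, before any energy comes in: `Clc1ccc(/[CH:3]=[S+:4]/[O-:6])cc1.c1coc([C:1]#[CH:8])n1>>Clc1ccc([C@H:3]2[S:4][O:6][C:1](c3ncco3)=[CH:8]2)cc1`. One partner is `Clc1ccc(/[CH:3]=[S+:4]/[O-:6])cc1`. Its C3 carries a chlorophenyl group and a hydrogen, and C3 is double-bonded to S4, which carries O6. The other partner is `c1coc([C:1]#[CH:8])n1`, a terminal alkyne. Its C8 carries a hydrogen, while C1 carries the oxazol-2-yl ring. The second member of the pair is the same reaction with `FC(F)(F)[C:1]#[CH:8]`, where C1 carries a trifluoromethyl group. Nothing else differs. So the group that varies sits directly on a reacting atom: C1 gains a bond to O6, and its neighbour C8 gains a bond to C3. Those two new bonds, C3-C8 and O6-C1, close a ring of five atoms: C3, S4, O6, C1 and C8.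

Before any number, let us hear how a forecaster reasoned from these structures alone. The forecaster reasoned that electrons should flow from the sulfur partner into the alkyne. It thought a group on C1 that pulls electrons would make C8 the end that C3 attacks. The oxazol-2-yl ring was thought to pull by conjugation, in a softer way spread over the ring. The forecaster expected the trifluoromethyl group to pull sharply on C1, right where O6 must bond. The forecaster concluded that the trifluoromethyl member would have the lower barrier, and it judged how wide the gap would be.

Energies are given in electronic energy at ωB97M-V/def2-TZVP//B3LYP-D3(BJ)/def2-SVP in the gas phase, unless something else is named, and a barrier is counted from the separated molecules. On the order of the two members, the blind forecast that the trifluoromethyl member would have the lower barrier holds: the barrier in electronic energy above the separated molecules at ωB97M-V/def2-TZVP//B3LYP-D3(BJ)/def2-SVP in the gas phase for the oxazol-2-yl member, 18.4 kcal/mol, is higher than that for the trifluoromethyl member, 17.0 kcal/mol. The blind forecast of 2.5 kcal/mol for the gap by which the trifluoromethyl member would lie below the other, both barriers taken in electronic energy above the separated molecules at ωB97M-V/def2-TZVP//B3LYP-D3(BJ)/def2-SVP in the gas phase, came out 1.1 kcal/mol too large, which counts as a hit. Read from one member to the other, the barrier in electronic energy above the separated molecules at ωB97M-V/def2-TZVP//B3LYP-D3(BJ)/def2-SVP in the gas phase of the oxazol-2-yl member lies 1.4 kcal/mol above that of the trifluoromethyl member.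

Now look into each transition state, one bond at a time. By bond order is meant the Wiberg bond order in the IAO basis, at B3LYP-D3(BJ)/def2-SVP. The transition state is early in both members. The varied group stands on C1. The bond to ask about next is O6-C1. The share of its change in bond order that O6-C1 has made at the transition state of the oxazol-2-yl member, 19%, is smaller than that at the transition state of the trifluoromethyl member, 27%. Now go to the other end of the triple bond, where C3 meets C8. The share of its change in bond order that C3-C8 has made at the transition state of the trifluoromethyl member, 31%, is smaller than that at the transition state of the oxazol-2-yl member, 42%. Inside the oxazol-2-yl member, at the transition state of the oxazol-2-yl member, O6-C1 is less advanced than C3-C8. Now count the two forming bonds as a pair: the mean share of their change in bond order that the two forming bonds have made at the transition state of the trifluoromethyl member, 29%, and that at the transition state of the oxazol-2-yl member, 30%, are about the same. How evenly do the two bonds change within each member? The synchronicity at the transition state of the trifluoromethyl member, 0.94, is larger than that at the transition state of the oxazol-2-yl member, 0.61. Then comes the end of the step, where the ring stands complete: the reaction energy in electronic energy between the separate, relaxed molecules of the two sides at ωB97M-V/def2-TZVP//B3LYP-D3(BJ)/def2-SVP in the gas phase for the trifluoromethyl member, -56.2 kcal/mol, is lower than that for the oxazol-2-yl member, -54.5 kcal/mol.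

And does the progress of C3-C8 go with the barrier in this pair?

In this pair the lower barrier in electronic energy above the separated molecules at ωB97M-V/def2-TZVP//B3LYP-D3(BJ)/def2-SVP in the gas phase goes with the smaller share of its change in bond order that C3-C8 has made at the transition state.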